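The propyl member: `CCC[C@@:1]1(C)[CH2:2][C:3](=O)[O:5]1>>CCC[C:1](C)=[CH2:2].O=[C:3]=[O:5]`

The 4-chlorophenyl member: `C[C@@:1]1(c2ccc(Cl)cc2)[CH2:2][C:3](=O)[O:5]1>>C[C:1](c1ccc(Cl)cc1)=[CH2:2].O=[C:3]=[O:5]`

The two reactions shown share their class: either one, taken from left to right as drawn, is a loss of carbon dioxide from a beta-lactone ([2+2] cycloreversion to an alkene).

Single change between the two: C1 carries a propyl group in the propyl member and a 4-chlorophenyl group in the 4-chlorophenyl member. Left-hand side of each: one molecule, a beta-lactone, whose four-membered ring is made of C1, C2, C3 and O5, with C3 as the carbonyl carbon. Right-hand side of each: two molecules, an alkene holding C1 and C2, and carbon dioxide holding C3, O5 and the carbonyl oxygen. The bond changes are the same for both members. C2-C3 breaks and C1-O5 breaks, and the ring is gone. C2-C1 rises to a double bond, the one new bond of the alkene, with C2 as its methylene end. O5-C3 rises to a double bond in carbon dioxide. The changed group sits directly on C1, an atom whose bonds change, on both sides: on the left on a ring carbon bonded to O5, on the right on a carbon of the alkene double bond. In the 4-chlorophenyl group, the chlorine stands on the phenyl ring, para to the bond to C1.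

Reactants and products keep the structures optimised at B3LYP-D3(BJ)/def2-SVP, at whichever level their energy is computed; a reaction energy is, for both members, the difference between the separate, relaxed molecules of the two sides, left-hand side subtracted from right-hand side; which member has the lower, that is the more negative, reaction energy is said only for differences above 1.0 kcal/mol; neither the kind of energy nor the medium changes: each number is an electronic reaction energy in the gas phase.

At B3LYP/def2-SVP the propyl member shows a reaction energy of -9.3 kcal/mol, the 4-chlorophenyl member one of -12.7 kcal/mol; the two differ by 3.4 kcal/mol, with the 4-chlorophenyl member the lower.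

The propyl member has a reaction energy of -6.1 kcal/mol at B3LYP-D3(BJ)/def2-SVP, the 4-chlorophenyl member one of -8.7 kcal/mol: a difference of 2.6 kcal/mol, and the 4-chlorophenyl member lies lower.

The 4-chlorophenyl member's reaction energy less the propyl member's equals the energy of an exchange on paper, in which the 4-chlorophenyl member's reaction runs forwards and the propyl member's backwards.

Putting B3LYP-D3(BJ)/def2-SVP in place of B3LYP/def2-SVP shifts the propyl member's reaction energy by +3.2 kcal/mol and the 4-chlorophenyl member's by +4.0 kcal/mol; the difference between the two changes by 0.8 kcal/mol, from -3.4 kcal/mol to -2.6 kcal/mol.

For 196 counted pairs from 106 reactions of the class, the median sizes are 4.1 kcal/mol for the shift of a reaction energy and 0.2 kcal/mol for the change of a difference; in eight pairs out of ten the change stays at 0.6 kcal/mol or less; ranking is possible at B3LYP/def2-SVP for 140 pairs: at B3LYP-D3(BJ)/def2-SVP the ranking comes out the same in 138, opposite in none, too close to call in 2; this pair is one of the pairs counted for the class.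

Given a further pair from this class, the difference at B3LYP-D3(BJ)/def2-SVP can be put equal to the one at B3LYP/def2-SVP, a rule that is off by 0.6 kcal/mol or less eight times out of ten; of the 140 ranked pairs the ranking survives in 138; one reaction energy alone shifts by 4.1 kcal/mol in the median, at least double the 0.2 kcal/mol of a difference; whether either level is right in itself, these counts do not say.

This pair: a change of 0.8 kcal/mol in the difference, outside the 0.6 kcal/mol that covers eight pairs in ten; the 4-chlorophenyl member stays the lower member, at B3LYP/def2-SVP and at B3LYP-D3(BJ)/def2-SVP.

How often such an estimate holds was counted on some computed cases of the class; for further cases it may hold less often.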